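A: The forecaster could see the structures, the bonds that change, the level and the medium. Every number from the calculation was hidden from it. The step is `C[N:5]([CH2:1][CH:9]=[CH2:7])[C:3](c1ccc([N+](=O)[O-])cc1)=[CH2:6]>>C/[N:5]=[C:3](/c1ccc([N+](=O)[O-])cc1)[CH2:6][CH2:7][CH:9]=[CH2:1]`.

B: Walk me through the atoms.

A: N5 carries a methyl group, the allyl arm through C1, and C3. C3 bears a benzene ring with a nitro group and is double-bonded to C6. At the far end of the allyl arm, C9 is double-bonded to C7.

B: What has to change?

A: C6-C7 forms and N5-C1 breaks. C3-N5 rises to a double bond and C6-C3 drops to a single bond. C1-C9 rises to a double bond and C9-C7 drops to a single bond. The reacting atoms form a ring of six atoms at the transition state, in the boat form. The step drawn here, read from left to right, is a Claisen-type [3,3]-sigmatropic rearrangement of an allyl vinyl or allyl aryl ether, sulfide or amine.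

B: From the structures alone, what was the reasoning on the height?

A: The forecaster reasoned that turning an enamine into an imine would pull the barrier down. It reasoned that the ring on C3 would drain electron density from C6 and that this would add to the barrier. The forecaster argued that the boat arrangement would add a penalty of its own.

B: And the two lengths at the saddle point?

A: The forecaster reasoned that the polar N5-C1 should be shorter at the transition state than C6-C7.

B: How far along would each bond be?

A: The forecaster judged that forming and breaking should have come about equally far. It concluded that the transition state would be central.

B: Now the calculation. How do the two ends of the path compare?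

A: For the energies, here the level is ωB97M-V/def2-TZVP//B3LYP-D3(BJ)/def2-SVP in the gas phase, energies are told in electronic energy and a barrier is measured from the minimum at the reactant end of the path, save where something else is named. The calculation finds a reaction energy of -5.9 kcal/mol between the minima at the two ends of the path, in electronic energy at ωB97M-V/def2-TZVP//B3LYP-D3(BJ)/def2-SVP in the gas phase.

B: And the climb?

A: On the geometries optimised at B3LYP-D3(BJ)/def2-SVP, the saddle point's and those of the minima on both sides, the barrier in electronic energy above the minimum at the reactant end of the path in the gas phase comes to 39.6 kcal/mol at B3LYP-D3(BJ)/def2-SVP, 44.2 kcal/mol at M06-2X/6-31G(d), 43.5 kcal/mol at PBE0-D3(BJ)/def2-SVP, 46.3 kcal/mol at ωB97X-D/def2-TZVP and 45.4 kcal/mol at ωB97M-V/def2-TZVP. The blind forecast of 32.0 kcal/mol for the barrier in electronic energy above the minimum at the reactant end of the path at ωB97M-V/def2-TZVP//B3LYP-D3(BJ)/def2-SVP in the gas phase lies 13.4 kcal/mol under the calculated value.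

B: What sits at the top?

A: The saddle point has a single imaginary frequency of 445i cm-1, and the path runs in one stage. C6-C7 makes up 50% of the stretching of the two forming and breaking bonds in the imaginary mode, and N5-C1 makes up 50% of the stretching of the two forming and breaking bonds in the imaginary mode.

B: Take the bond that forms. How long is it?

A: The optimised path has C6-C7 measuring 1.55 Å at the product end of the path and C6-C7 measuring 2.36 Å at the transition state. The forecast of 2.25 Å for C6-C7 is 0.11 Å shorter than the calculated value and counts as a hit.

B: And the bond that breaks?

A: For this one the path shows N5-C1 measuring 1.46 Å at the reactant end of the path and N5-C1 measuring 2.14 Å at the transition state. The forecast of 2.05 Å for N5-C1 is 0.09 Å shorter than the calculated value and counts as a hit.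

B: What happens to the charges on the two atoms that part?

A: The charges are IAO charges and the bond orders are of Wiberg's kind, in the IAO basis, at B3LYP-D3(BJ)/def2-SVP. The nitrogen carries a charge of -0.18 e on N5 at the reactant end of the path and a charge of -0.28 e on N5 at the transition state. The methylene end carries a charge of -0.14 e on C1 at the reactant end of the path and a charge of -0.20 e on C1 at the transition state.

B: How far has each bond come?

A: The two bonds in question stand at a bond order of 0.33 for C6-C7 and a bond order of 0.39 for N5-C1. Around the ring stand a bond order of 1.40 for C3-N5 and a bond order of 1.44 for C6-C3. Beside them stand a bond order of 1.44 for C1-C9 and a bond order of 1.52 for C9-C7. C6-C7 has made 34% of its change in bond order, and N5-C1 has made 61% of its change in bond order. By this measure breaking is ahead of forming, against the forecast that the two would have come about equally far. On average the two forming and breaking bonds stand at 47% of their change in bond order. The step has a synchronicity of 0.71 at the transition state. As for the place of the saddle point on the path, the blind forecast that the transition state would be central holds: the transition state is central.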